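`c1ccc([CH:2]=[N+:4]=[N-:5])cc1.FC(F)(F)[C:3]#[CH:6]`

Both diazo partners end in C2 and N5, with N4 between them, and both meet the alkyne `[CH:6]#[C:3]C(F)(F)F`, whose C3 bears the trifluoromethyl group and whose C6 bears hydrogen. Two new bonds, C2-C6 and N5-C3, close a ring of five atoms in the product. The one change between the members is the group on C2: phenyl in `[N-:5]=[N+:4]=[CH:2]c1ccccc1` and acetyl in `CC(=O)[CH:2]=[N+:4]=[N-:5]`. C2 gains a bond in this step, and the varied group sits directly on that atom; its neighbours in the ring are N4 and C6.

The forecaster reasoned that the trifluoromethyl group would pull density out of the triple bond, and it argued that the pairing would then hang on how nucleophilic the diazo partner would be. An acetyl group on C2 should withdraw density from the diazo carbon and should damp the attack that carbon has to make. A phenyl group on C2 should keep the diazo carbon nucleophilic, and it should also stabilise the partial positive character expected on C2 as the new bond to C6 forms. The forecaster concluded that this mismatch would decide the matter. It expected the phenyl member to have the lower barrier, and it guessed a definite figure for the gap.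

The level is ωB97M-V/def2-TZVP//B3LYP-D3(BJ)/def2-SVP in the gas phase and the energies are given in electronic energy, unless something else is named; a barrier is counted from the separated molecules. The blind forecast that the phenyl member would have the lower barrier holds: the barrier in electronic energy above the separated molecules at ωB97M-V/def2-TZVP//B3LYP-D3(BJ)/def2-SVP in the gas phase for the phenyl member, 11.2 kcal/mol, is lower than that for the acetyl member, 14.0 kcal/mol. On the size of the gap, the blind forecast of 4.0 kcal/mol for the gap by which the phenyl member would lie below the other, both barriers taken in electronic energy above the separated molecules at ωB97M-V/def2-TZVP//B3LYP-D3(BJ)/def2-SVP in the gas phase, came out 1.2 kcal/mol too large, which counts as a hit. Between the two members, the barrier in electronic energy above the separated molecules at ωB97M-V/def2-TZVP//B3LYP-D3(BJ)/def2-SVP in the gas phase of the acetyl member lies 2.8 kcal/mol above that of the phenyl member.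

The transition states come next. By bond order is meant the Wiberg bond order in the IAO basis, by charge the IAO charge, at B3LYP-D3(BJ)/def2-SVP. The group sits on C2. The bond to ask about next is C2-C6. In the optimised structures, C2-C6 at the transition state of the acetyl member, 2.19 Å, is shorter than that bond at the transition state of the phenyl member, 2.24 Å. The other new bond closes at the opposite end of the diazo unit, and there N5-C3 at the transition state of the acetyl member, 2.29 Å, is shorter than that bond at the transition state of the phenyl member, 2.33 Å. On the atom that carries the group itself, the charge on C2 at the transition state of the acetyl member, -0.16 e, is more negative than that at the transition state of the phenyl member, -0.12 e. Both charges are negative, so by this measure the forecast of partial positive character on C2 does not hold. The terminal nitrogen shows -0.07 e on N5 at the transition state of the phenyl member, against -0.05 e on N5 at the transition state of the acetyl member. Turning to the alkyne, the two members are about the same in the charge on C6 and the charge on C3, all at the transition state. As for where each saddle point stands on the path, the transition state is early in both members. The step ends in the ring product, and the reaction energy in electronic energy between the separate, relaxed molecules of the two sides at ωB97M-V/def2-TZVP//B3LYP-D3(BJ)/def2-SVP in the gas phase for the acetyl member, -53.0 kcal/mol, is higher than that for the phenyl member, -57.3 kcal/mol. A second pair of barriers closes the comparison: the barrier in electronic energy above the separated molecules at B3LYP-D3(BJ)/def2-SVP in the gas phase for the acetyl member, 11.0 kcal/mol, is higher than that for the phenyl member, 8.4 kcal/mol.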